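`C[Si](C)(C)Oc1ccc[n:5][c:1]1[N:6]=[N+:8]=[N-:2]`

Which bonds among N5, C1, N6, N8 and N2 have to be made, and which broken, in `C[Si](C)(C)Oc1ccc[n:5][c:1]1[N:6]=[N+:8]=[N-:2]>>C[Si](C)(C)Oc1ccc[n:5]2[c:1]1[n:6][n:8][n:2]2`? The step drawn here, read from left to right, is an azide-tetrazole ring closure.

What is the molecule on the left? It is a pyridine ring with N5 as its ring nitrogen. C1 stands between N5 and the ring carbon that bears a trimethylsilyloxy group, and C1 also carries the azide chain. N6 is the chain atom joined to C1, N8 in the middle has a formal positive charge, and the end atom N2 has a formal negative charge.

What stands on the right? The six-membered ring now shares its edge between C1 and N5 with a five-membered tetrazole ring, made up of C1, N6, N8, N2 and N5. The product as drawn has no formal charges.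

Which bonds are new, and which are gone? N5-N2 forms and closes the five-membered ring. As drawn, no bond is gone. C1-N6 gains double-bond character.

What sits at the reacting atoms? None of the five carries a hydrogen. N5 has two ring neighbours on the left and three neighbours on the right. N2 has N8 alone on the left, and N8 and N5 on the right.

Reaction energies are differences between the reactant and the product, each at its lowest located minimum; both levels are run on one set of geometries, from B3LYP-D3(BJ)/def2-SVP; all energies are electronic energies in the gas phase.

This step's reaction energy is -2.3 kcal/mol at B3LYP/def2-SVP and -2.6 kcal/mol at B3LYP-D3(BJ)/def2-SVP; that is a shift of -0.3 kcal/mol.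

For this class (401 counted steps), the shift has a median of -0.8 kcal/mol, eight of ten from -1.2 kcal/mol to -0.3 kcal/mol; this step is among those counted and lies at the upper end of that span.

On a further step of the class, the estimate of the reaction energy at B3LYP-D3(BJ)/def2-SVP is the value at B3LYP/def2-SVP less 0.8 kcal/mol, usually to within 0.5 kcal/mol (how far that span reaches from its median); such a margin covers the move from one level to the other and says nothing of the error left at the second.

Worked on this step, -2.3 kcal/mol less 0.8 kcal/mol makes -3.1 kcal/mol; at B3LYP-D3(BJ)/def2-SVP the calculation gives -2.6 kcal/mol, a gap of 0.5 kcal/mol, inside the margin.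

How often such an estimate holds was counted on some computed cases of the class; for further cases it may hold less often.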